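`N#Cc1ccc([N:7]=[N+:1]=[N-:8])cc1.CC(=O)[C:3](C)=[CH2:9]`

Begin with the ring of atoms in which the bonds change: at the saddle point the reacting atoms N7, N1, N8, C3 and C9 form a ring of five. You can find each of them in the reaction as drawn, `N#Cc1ccc([N:7]=[N+:1]=[N-:8])cc1.CC(=O)[C:3](C)=[CH2:9]>>CC(=O)[C@@:3]1(C)[N:8]=[N:1][N:7](c2ccc(C#N)cc2)[CH2:9]1`. As drawn, from left to right, this step is a 1,3-dipolar cycloaddition of an azide to an alkene.

What can you read off the structures? N7 carries the benzene ring with its cyano group, N1 is the middle nitrogen with a formal plus charge, and N8 is the end nitrogen with a formal minus charge. On the alkene, C9 is a methylene end, and C3 carries a methyl group and the carbonyl group. Which bonds must form? N7-C9 forms and N8-C3 forms. C9-C3 drops to a single bond, and N7-N1 drops to a single bond. The formal charges are gone in the drawn product. The saddle point has the s-cis shape: the oxygen of the carbonyl group on C3 stands on the same side of its bond to C3 as the double bond C9-C3.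

Where do the structures come from? The saddle point and the minima on both sides were optimised at B3LYP-D3(BJ)/def2-SVP, and every other level in this case is a single point on those geometries. So you have two questions to put. How high is the barrier at the level of those geometries? And how far does the number differ at each of the other levels?

The level is B3LYP-D3(BJ)/def2-SVP in the gas phase, the energies are given in electronic energy and a barrier is counted from the separated molecules, unless something else is named. On these structures the calculation arrives at a barrier of 11.6 kcal/mol at B3LYP-D3(BJ)/def2-SVP in the gas phase, in electronic energy, above the separated molecules. The step as a whole comes with a -28.5 kcal/mol reaction energy at B3LYP-D3(BJ)/def2-SVP in the gas phase, in electronic energy, between the separate, relaxed molecules of the two sides.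

Now take B3LYP/6-31G(d), a single point on the same structures. There you meet a barrier of 18.4 kcal/mol at B3LYP/6-31G(d)//B3LYP-D3(BJ)/def2-SVP in the gas phase, in electronic energy, above the separated molecules. And the reaction energy? This single point yields a -22.2 kcal/mol reaction energy at B3LYP/6-31G(d)//B3LYP-D3(BJ)/def2-SVP in the gas phase, in electronic energy, between the separate, relaxed molecules of the two sides. Set against B3LYP-D3(BJ)/def2-SVP, B3LYP/6-31G(d)//B3LYP-D3(BJ)/def2-SVP raises the barrier, counted from the separated molecules, by 6.8 kcal/mol; both barriers are in electronic energy in the gas phase.

Two levels come next, and their names differ in the basis set alone. The first of the pair brings a barrier of 11.4 kcal/mol at PBE0-D3(BJ)/def2-SVP//B3LYP-D3(BJ)/def2-SVP in the gas phase, in electronic energy, above the separated molecules. Beside it stands a -36.6 kcal/mol reaction energy at PBE0-D3(BJ)/def2-SVP//B3LYP-D3(BJ)/def2-SVP in the gas phase, in electronic energy, between the separate, relaxed molecules of the two sides. Set against B3LYP-D3(BJ)/def2-SVP, PBE0-D3(BJ)/def2-SVP//B3LYP-D3(BJ)/def2-SVP moves the barrier, counted from the separated molecules, by 0.2 kcal/mol: the two values count as about the same; both barriers are in electronic energy in the gas phase. What does the second of the pair bring? You find a barrier of 15.0 kcal/mol at PBE0-D3(BJ)/def2-TZVP//B3LYP-D3(BJ)/def2-SVP in the gas phase, in electronic energy, above the separated molecules. The step then comes out with a -31.2 kcal/mol reaction energy at PBE0-D3(BJ)/def2-TZVP//B3LYP-D3(BJ)/def2-SVP in the gas phase, in electronic energy, between the separate, relaxed molecules of the two sides. Set against B3LYP-D3(BJ)/def2-SVP, PBE0-D3(BJ)/def2-TZVP//B3LYP-D3(BJ)/def2-SVP raises the barrier, counted from the separated molecules, by 3.4 kcal/mol; both barriers are in electronic energy in the gas phase.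

One level remains, M06-2X/def2-TZVP. Its single point delivers a barrier of 20.8 kcal/mol at M06-2X/def2-TZVP//B3LYP-D3(BJ)/def2-SVP in the gas phase, in electronic energy, above the separated molecules. For the two sides of the reaction you get a -27.4 kcal/mol reaction energy at M06-2X/def2-TZVP//B3LYP-D3(BJ)/def2-SVP in the gas phase, in electronic energy, between the separate, relaxed molecules of the two sides. Set against B3LYP-D3(BJ)/def2-SVP, M06-2X/def2-TZVP//B3LYP-D3(BJ)/def2-SVP raises the barrier, counted from the separated molecules, by 9.2 kcal/mol; both barriers are in electronic energy in the gas phase.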